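`C1CO[B:6]([CH3:4])O1.C1CC1[C:2](=[O:9])[OH:7]`

I start with the ring of reacting atoms at the saddle point: six atoms, B6, C4, H7, O7, C2 and O9, in the step `C1CO[B:6]([CH3:4])O1.C1CC1[C:2](=[O:9])[OH:7]>>[CH4:4].C1CO[B:6]([O:9][C:2](C2CC2)=[O:7])O1`.

As drawn, from left to right, this step is a protonolysis of a carbon-boron bond by a carboxylic acid through a six-membered ring.

Now I read the structures. On the left, B6 stands in a five-membered ring with two oxygens and carries the methyl carbon C4. The acid has C2 bonded to a cyclopropyl group, to O9 by a double bond and to O7, and O7 carries H7. On the right, C4 and H7 are part of methane, and B6 is bonded to O9. Two bonds form: B6-O9 and C4-H7. Two break: B6-C4 and H7-O7. C2-O9 drops to a single bond. O7-C2 rises to a double bond.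

The saddle point and the minima on both sides were optimised at B3LYP-D3(BJ)/def2-SVP in gas phase. Every other level here is a single point on those structures. I have three questions. How far does the barrier differ when I swap only the basis set? How far when I swap only the functional? And how far does the reaction energy differ from level to level?

Before I count anything, one convention: energies are given in electronic energy at B3LYP-D3(BJ)/def2-SVP in the gas phase and a barrier is counted from the separated molecules, unless something else is named.

I take the shifts now. I begin by swapping the basis set alone. Set against B3LYP-D3(BJ)/def2-SVP, B3LYP-D3(BJ)/6-31G(d)//B3LYP-D3(BJ)/def2-SVP raises the barrier, counted from the separated molecules, by 3.1 kcal/mol; both barriers are in electronic energy in the gas phase.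

Next I swap the functional and stay on that basis set. Set against B3LYP-D3(BJ)/def2-SVP, M06-2X/6-31G(d)//B3LYP-D3(BJ)/def2-SVP moves the barrier, counted from the separated molecules, by 0.6 kcal/mol: the two values count as about the same; both barriers are in electronic energy in the gas phase.

Then I keep that functional and take the other basis set. Set against B3LYP-D3(BJ)/def2-SVP, M06-2X/def2-TZVP//B3LYP-D3(BJ)/def2-SVP raises the barrier, counted from the separated molecules, by 3.4 kcal/mol; both barriers are in electronic energy in the gas phase.

A third functional comes next, on that same basis set. Set against B3LYP-D3(BJ)/def2-SVP, ωB97M-V/def2-TZVP//B3LYP-D3(BJ)/def2-SVP raises the barrier, counted from the separated molecules, by 4.2 kcal/mol; both barriers are in electronic energy in the gas phase.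

Now the barriers themselves, in that same order. I begin at the geometry's own level, with a barrier of 21.0 kcal/mol at B3LYP-D3(BJ)/def2-SVP in the gas phase, in electronic energy, above the separated molecules. The swap of basis set brings a barrier of 24.1 kcal/mol at B3LYP-D3(BJ)/6-31G(d)//B3LYP-D3(BJ)/def2-SVP in the gas phase, in electronic energy, above the separated molecules. The swap of functional brings a barrier of 21.6 kcal/mol at M06-2X/6-31G(d)//B3LYP-D3(BJ)/def2-SVP in the gas phase, in electronic energy, above the separated molecules. The other basis set brings a barrier of 24.4 kcal/mol at M06-2X/def2-TZVP//B3LYP-D3(BJ)/def2-SVP in the gas phase, in electronic energy, above the separated molecules. The third functional ends the row with a barrier of 25.2 kcal/mol at ωB97M-V/def2-TZVP//B3LYP-D3(BJ)/def2-SVP in the gas phase, in electronic energy, above the separated molecules.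

That leaves the two ends of the step. How far apart do they lie? I walk the same row again. The geometry's own level has a -20.9 kcal/mol reaction energy at B3LYP-D3(BJ)/def2-SVP in the gas phase, in electronic energy, between the separate, relaxed molecules of the two sides. The calculation with the swapped basis set has a -24.1 kcal/mol reaction energy at B3LYP-D3(BJ)/6-31G(d)//B3LYP-D3(BJ)/def2-SVP in the gas phase, in electronic energy, between the separate, relaxed molecules of the two sides. With the swapped functional I get a -24.6 kcal/mol reaction energy at M06-2X/6-31G(d)//B3LYP-D3(BJ)/def2-SVP in the gas phase, in electronic energy, between the separate, relaxed molecules of the two sides. The other basis set has a -20.1 kcal/mol reaction energy at M06-2X/def2-TZVP//B3LYP-D3(BJ)/def2-SVP in the gas phase, in electronic energy, between the separate, relaxed molecules of the two sides. My last entry is a -18.5 kcal/mol reaction energy at ωB97M-V/def2-TZVP//B3LYP-D3(BJ)/def2-SVP in the gas phase, in electronic energy, between the separate, relaxed molecules of the two sides.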